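Which bonds have to be made and broken in `CC(C)(C)[C:9](=[O:1])[N-:4][N+:3]#[C:5]C1CCC1>>CC(C)(C)[c:9]1[o:1][c:5](C2CCC2)[n:3][n:4]1`? The drawing marks one new bond, C5-O1, and none that breaks. Around it the other bonds are rewritten: C9-O1 drops to a single bond, N4-C9 rises to a double bond, and C5-N3, drawn triple, ends as a double bond. The tert-butyl group stays on C9 and the cyclobutyl group on C5, while the formal charges on N3 and N4 are gone in the product. As drawn, from left to right, this step is a ring closure of an N-acyl nitrile imine to a 1,3,4-oxadiazole.

That much the structures give. What they leave open is a number, and a sceptic wants three things known about it. How high is the saddle point? From what is it counted? Does the value stay put when the level of theory or the surroundings change?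

Here the level is ωB97M-V/def2-TZVP//B3LYP-D3(BJ)/def2-SVP in the gas phase, energies are told in electronic energy and a barrier is measured from the reactant at its lowest located minimum, save where something else is named. The step then faces a barrier that comes to 5.2 kcal/mol above the reactant at its lowest located minimum, in electronic energy at ωB97M-V/def2-TZVP//B3LYP-D3(BJ)/def2-SVP in the gas phase.

Does the value depend on where the count begins? A second starting point is the minimum at the reactant end of the path, and from it the calculation finds a barrier that comes to 4.6 kcal/mol above the minimum at the reactant end of the path, in electronic energy at ωB97M-V/def2-TZVP//B3LYP-D3(BJ)/def2-SVP in the gas phase.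

What happens when the geometries stay and the level of theory is exchanged? With the saddle point and the minima on both sides kept as optimised at B3LYP-D3(BJ)/def2-SVP, the barrier in electronic energy above the reactant at its lowest located minimum in the gas phase comes to 6.7 kcal/mol at B3LYP-D3(BJ)/def2-SVP, 6.2 kcal/mol at PBE0-D3(BJ)/def2-TZVP, 7.2 kcal/mol at ωB97X-D/def2-SVP and 5.2 kcal/mol at ωB97M-V/def2-TZVP.

The level that produced the geometries can serve as a yardstick. What does each comparison with it say? Set against B3LYP-D3(BJ)/def2-SVP, PBE0-D3(BJ)/def2-TZVP//B3LYP-D3(BJ)/def2-SVP moves the barrier, counted from the reactant at its lowest located minimum, by 0.5 kcal/mol: the two values count as about the same; both barriers are in electronic energy in the gas phase. Likewise, set against B3LYP-D3(BJ)/def2-SVP, ωB97X-D/def2-SVP//B3LYP-D3(BJ)/def2-SVP moves the barrier, counted from the reactant at its lowest located minimum, by 0.5 kcal/mol: the two values count as about the same; both barriers are in electronic energy in the gas phase.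

Last, the surroundings deserve a question: what does a continuum model do to the barrier? Four cases remain, two for each solvent. At B3LYP-D3(BJ)/def2-SVP, in electronic energy, a conductor-like polarizable continuum model of acetonitrile in place of the gas phase moves the barrier, counted from the reactant at its lowest located minimum, by 0.8 kcal/mol: the two values count as about the same. With the other model of that solvent, at B3LYP-D3(BJ)/def2-SVP, in electronic energy, the SMD (solvation model based on density) continuum model of acetonitrile in place of the gas phase moves the barrier, counted from the reactant at its lowest located minimum, by 0.8 kcal/mol: the two values count as about the same. Turning to the second solvent, at B3LYP-D3(BJ)/def2-SVP, in electronic energy, a conductor-like polarizable continuum model of toluene in place of the gas phase moves the barrier, counted from the reactant at its lowest located minimum, by 0.4 kcal/mol: the two values count as about the same. For its other model, at B3LYP-D3(BJ)/def2-SVP, in electronic energy, the SMD (solvation model based on density) continuum model of toluene in place of the gas phase moves the barrier, counted from the reactant at its lowest located minimum, by 0.9 kcal/mol: the two values count as about the same.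

Where does the step lead? The step has a reaction energy that comes to -41.2 kcal/mol between the minima at the two ends of the path, in electronic energy at ωB97M-V/def2-TZVP//B3LYP-D3(BJ)/def2-SVP in the gas phase. It shows a reaction energy that comes to -32.1 kcal/mol between the minima at the two ends of the path, in electronic energy at B3LYP-D3(BJ)/def2-SVP in the gas phase.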